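Notes to self on the methanol transfer step. Start with what is drawn. The one partner is `[OH:6][CH3:1]`: the carbon C1 carries H1 and two other hydrogens, and its neighbour O6 carries H6. The other partner is `C/[C:7](N)=[C:9](/C)N`: C7 and C9 are joined by a double bond, and each of them bears one methyl group and one amino group. The products are `C=O` and `CC(N)C(C)N`.

The bookkeeping is short. H1-C7 forms and H6-C9 forms. C1-H1 breaks and O6-H6 breaks. C1-O6 rises to a double bond, and C7-C9 drops to a single bond. The reacting atoms C1, H1, C7, C9, H6 and O6 close a ring of six atoms at the transition state.

What would one expect from the structures alone? The forecaster reasoned that the amino groups would make C9 nucleophilic enough to pull the hydroxyl hydrogen across as a proton. It reasoned that C7 would become a good acceptor for a hydride only once C9 had taken that proton. The forecaster concluded that the oxygen-hydrogen bond should stretch before the carbon-hydrogen bond of methanol, and that the path should run in two stages over one saddle point. On the height, the forecaster argued that methanol would be a poor hydride donor and that charge separation would find no help from any surroundings. The forecaster judged that the amino groups should ease the climb compared with a bare alkene. It thought that the driving force would be small, so the transition state should sit in the middle of the path.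

Conventions before any numbers: energies are given in electronic energy at B3LYP-D3(BJ)/def2-SVP in the gas phase, unless something else is named, and a barrier is counted from the complex of the two partners. Also, bond orders are Wiberg bond orders in the IAO basis.

Now walk the path from the reactant end. The place to stop is the top, where all four bonds to the two moving hydrogens are worth reading side by side. 32% into the stretch of the path in which the bonds change, the electronic energy at B3LYP-D3(BJ)/def2-SVP in the gas phase stands at 39.1 kcal/mol above the complex of the two partners; H1-C7 is 1.57 Å long (bond order 0.28), H6-C9 is 1.20 Å long (0.64), C1-H1 is 1.23 Å long (0.66), O6-H6 is 1.44 Å long (0.26).

That energy is the climb itself: the path has a barrier of 39.1 kcal/mol in electronic energy above the complex of the two partners at B3LYP-D3(BJ)/def2-SVP in the gas phase. A single-point check on the same geometries yields a barrier of 46.6 kcal/mol in electronic energy above the complex of the two partners at ωB97M-V/def2-TZVP//B3LYP-D3(BJ)/def2-SVP in the gas phase. About the height, the blind forecast of 42.0 kcal/mol for the barrier in electronic energy above the complex of the two partners at B3LYP-D3(BJ)/def2-SVP in the gas phase was 2.9 kcal/mol too high.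

Where does this top lie among the bond changes? The blind forecast that the transition state would be central holds: judged by how far the bond changes have come, the transition state is central.

Which of the two hydrogens has gone further at the top? In the computed bond orders, at the transition state, O6-H6 is further along than C1-H1, and H6-C9 is further along than H1-C7 at the transition state.

Now the sequence along the whole path. The blind forecast that O6-H6 would change before C1-H1 along the path has the numbers leaning in its favour: they put O6-H6 ahead, though not by enough on every measure for a firm call.

Next look well past the top, on the product side, and check what is left of the two old bonds of methanol and where the two new bonds on C7 and C9 stand. 74% into the stretch of the path in which the bonds change, the electronic energy at B3LYP-D3(BJ)/def2-SVP in the gas phase stands at 22.1 kcal/mol above the complex of the two partners; H1-C7 is 1.12 Å long (bond order 0.83), H6-C9 is 1.09 Å long (0.87), C1-H1 is 1.74 Å long (0.11), O6-H6 is 1.79 Å long (0.06).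

Last question for these notes is the shape of the profile: the blind forecast that the path would run in two stages does not hold: the path has a single stage.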